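`C/[C:1](CC#N)=[S+:4]\[O-:9].C[C:6]#[C:3]Br>>C[C@@:1]1(CC#N)[S:4][O:9][C:3](Br)=[C:6]1C`

`C/[C:1](C1CC1)=[S+:4]\[O-:9].C[C:6]#[C:3]Br>>C[C@@:1]1(C2CC2)[S:4][O:9][C:3](Br)=[C:6]1C`

The pair shown is made of two reactions of a single class: from left to right as drawn, a 1,3-dipolar cycloaddition of a sulfine (a thiocarbonyl oxide) to an alkyne each time.

The cyanomethyl member carries a cyanomethyl group on C1 where the cyclopropyl member carries a cyclopropyl group, and that is the single change between the two. On the left-hand side of each reaction stand two molecules. One is the sulfine, with a methyl group on C1, C1 doubly bonded to S4, a positive charge on S4 and a negative charge on O9. The other is the alkyne, with a methyl group on C6 and a bromine on C3, joined by the C6-C3 triple bond. On the right-hand side of each reaction stands one molecule, built on a ring of five atoms that runs C1, S4, O9, C3, C6 and back to C1. In both members two bonds form, C1-C6 and O9-C3, and no bond breaks as drawn. C1-S4 drops to a single bond, C6-C3 is drawn as a double bond on the right-hand side, and the charges on S4 and O9 are gone. The changed group sits directly on C1, an atom whose bonds change, on each side of each reaction. In the cyanomethyl member a methylene carbon links C1 to the cyano group. In the cyclopropyl member one carbon of the three-membered ring is bonded to C1.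

Reactants and products keep the structures optimised at B3LYP-D3(BJ)/def2-SVP, where their harmonic frequencies are computed as well; a reaction energy is, for both members, the difference between the separate, relaxed molecules of the two sides, left-hand side subtracted from right-hand side; what is compared throughout is the reaction energy at B3LYP-D3(BJ)/def2-SVP in the gas phase; lower means further towards the negative; at 1.0 kcal/mol or less apart, two reaction energies are too close to call; in the zero-point-corrected energy each molecule's electronic energy is raised by the zero-point energy of its harmonic vibrations.

In electronic energy the reaction energy of the cyanomethyl member is -62.4 kcal/mol and that of the cyclopropyl member -61.3 kcal/mol: a difference of 1.1 kcal/mol, and the cyanomethyl member lies lower.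

Taken in the zero-point-corrected energy, the reaction energy is -58.6 kcal/mol in the cyanomethyl member's case and -57.6 kcal/mol in the cyclopropyl member's, 1.0 kcal/mol from each other: no lower member is named.

Subtracting the cyanomethyl member's reaction energy from the cyclopropyl member's gives the energy of a formal exchange: the cyclopropyl member's reaction forwards, the cyanomethyl member's backwards.

The cyanomethyl member's reaction energy shifts by +3.8 kcal/mol between electronic energy and the zero-point-corrected energy; the cyclopropyl member's shifts by +3.7 kcal/mol; that takes the difference from +1.1 kcal/mol to +1.0 kcal/mol: a change of 0.1 kcal/mol.

In this class, where 566 pairs of 461 reactions are counted, this change of the kind of energy shifts a reaction energy by 4.3 kcal/mol and the difference within a pair by 0.2 kcal/mol, median sizes; in eight pairs out of ten the difference changes by at most 0.3 kcal/mol; ranking is possible in electronic energy for 435 pairs: in the zero-point-corrected energy the ranking comes out the same in 422, opposite in none, too close to call in 13; this pair is part of that count.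

In the case of one more pair from this class, take the difference as it stands in electronic energy and use that value in the zero-point-corrected energy: eight pairs out of ten stay within 0.3 kcal/mol; of the 435 ranked pairs the ranking survives in 422; the 0.2 kcal/mol of a difference compares with 4.3 kcal/mol for a reaction energy on its own: at least double; what is measured is the change of the kind of energy, not the error of the harmonic treatment.

This pair: a change of 0.1 kcal/mol in the difference, within the 0.3 kcal/mol that covers eight pairs in ten; the ranking that can be given in electronic energy, with the cyanomethyl member lower, is too close to call in the zero-point-corrected energy.

How often such an estimate holds was counted on some computed cases of the class; for further cases it may hold less often.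

A basis as small as def2-SVP describes oxidised sulfur poorly. With the geometries unchanged, a better level, ωB97M-V/def2-TZVP, gives electronic reaction energies of -52.8 kcal/mol for the cyanomethyl member and -51.7 kcal/mol for the cyclopropyl member.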